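What changes between the two ends of this step, atom by atom, and what barrier does it have?

Take the drawing and look at the groups on and next to the reacting atoms: `C[C@H](c1ccc(F)cc1)[CH:4]=[O+:3][BH-:5](C)C>>C[C@H](c1ccc(F)cc1)[CH2:4][O:3][B:5](C)C`. The step drawn here, read from left to right, is a hydride shift from boron to carbon in the Lewis adduct of a borane and a carbonyl compound.

C4 carries one hydrogen and is joined by a double bond to O3. Its other neighbour is a stereocentre, a carbon bearing a methyl group, a hydrogen and a para-fluorophenyl ring. O3 carries a formal positive charge and is bonded to B5. B5 carries a formal negative charge and has four partners: O3, H5 and two methyl groups.

H5 passes from B5 to C4: the B5-H5 bond breaks and the H5-C4 bond forms. C4-O3 drops to a single bond, and C4 then carries two hydrogens. B5 ends with three partners, O3 and the two methyl groups. Neither O3 nor B5 carries a formal charge in the product.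

No structure was relaxed in a solvent model: each such model acts on the gas-phase geometries as they are; each barrier stands above the reactant at its lowest located minimum; one level serves throughout, B3LYP-D3(BJ)/def2-SVP, and the energies are electronic. In the gas phase this step's barrier is 13.6 kcal/mol; in a conductor-like polarizable continuum model of toluene it is 14.8 kcal/mol, and the shift is +1.2 kcal/mol. Among the steps counted for the class, 257 in all, eight of ten shifts lie from +1.1 kcal/mol to +1.9 kcal/mol, around a median of +1.5 kcal/mol; this step is one of the counted; it lies within that span. Where a further step of this class comes in, add 1.5 kcal/mol to the value in the gas phase, and the result estimates that step's barrier in the conductor-like model of toluene; the margin on that is 0.4 kcal/mol, the span's greatest distance from the median; what the margin covers is the shift's spread among the counted steps, not a model's error. With this step's own numbers the rule reads 13.6 kcal/mol plus 1.5 kcal/mol, or 15.1 kcal/mol, and the calculation in the conductor-like model of toluene has 14.8 kcal/mol, and that leaves 0.3 kcal/mol, inside the margin; without the 1.5 kcal/mol of the rule the gap is 1.2 kcal/mol.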